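The methyl member: `C[N+:8]([B-:4](F)(F)[CH2:6][CH:1]=[CH2:9])=[C:7](C)C>>C[N:8]([B:4](F)F)[C:7](C)(C)[CH2:9][CH:1]=[CH2:6]`. The cyanomethyl member: `C[C:7](C)=[N+:8](CC#N)[B-:4](F)(F)[CH2:6][CH:1]=[CH2:9]>>C[C:7](C)([CH2:9][CH:1]=[CH2:6])[N:8](CC#N)[B:4](F)F`.

The pair shown is made of two reactions of a single class: each time, from left to right as drawn, a transfer of the allyl group from boron to the imine carbon within the adduct of an allylborane with an imine, over a ring of six, giving an aminoborane.

The single change between the two structures is the group on N8: methyl in the methyl member, cyanomethyl in the cyanomethyl member. The left-hand side of each reaction is one molecule, the adduct, in which N8 bears a formal positive charge and a double bond to C7, and B4 bears a formal negative charge and the allyl chain through C6, with the double bond of that chain between C1 and C9. The right-hand side is again one molecule, the aminoborane, without formal charges, in which C7 has four single bonds and the allyl chain is bound to C7 through C9, with C6 now the terminal methylene end. In both members C9-C7 forms and C6-B4 breaks. C1-C6 rises to a double bond, C9-C1 drops to a single bond, and N8-C7 drops to a single bond. The changed group stands directly on N8 on each side, and N8 is an atom whose bonds change, placed between C7 and B4. In the cyanomethyl member the methylene carbon of the group is the atom bound to N8, and the cyano group stands one atom removed from N8.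

Lower means more negative or less positive, and a lower member is named only where the two differ by more than 1.0 kcal/mol; structures are not part of the comparison: reactants and products are those of B3LYP-D3(BJ)/def2-SVP, and so are the harmonic frequencies; right-hand side less left-hand side, taken between the reactant and the product, each at its lowest located minimum: that is either member's reaction energy; only the kind of energy changes; level and medium stay B3LYP-D3(BJ)/def2-SVP and the gas phase; each free energy is that of ideal gases at 1 atm and 298.15 K. The methyl member's reaction energy in electronic energy amounts to -13.4 kcal/mol, the cyanomethyl member's to -16.2 kcal/mol; the difference comes to 2.8 kcal/mol, and the lower value belongs to the cyanomethyl member. Taken in free energy, the reaction energy is -10.5 kcal/mol in the methyl member's case and -13.2 kcal/mol in the cyanomethyl member's, so that the cyanomethyl member lies 2.7 kcal/mol lower. The difference, the cyanomethyl member's reaction energy less the methyl member's, is what a formal exchange would cost or give: the cyanomethyl member's reaction forwards together with the methyl member's backwards. The step from electronic energy to free energy changes the reaction energy of the methyl member by +2.9 kcal/mol and that of the cyanomethyl member by +3.0 kcal/mol; the difference reads -2.8 kcal/mol in electronic energy and -2.7 kcal/mol in free energy and so changes by 0.1 kcal/mol. The count for this class covers 182 pairs built from 134 reactions: signs aside, the median is 1.7 kcal/mol for a reaction energy's shift and 0.5 kcal/mol for a difference's change, and 0.9 kcal/mol bounds the change in eight pairs out of ten; a lower member is named in electronic energy in 102 pairs; in free energy that member stays lower in 87, gives way in none, and the call is too close in 15; this pair is one of the pairs counted for the class. Looking ahead to the next pair of this class, the difference in electronic energy serves as the estimate in free energy, to within 0.9 kcal/mol eight times out of ten; in 87 of the 102 ranked pairs the lower member stays the same; single reaction energies are shifted at least twice as much, 1.7 kcal/mol against 0.5 kcal/mol in the median; agreement between the two settings is counted; the accuracy of the harmonic treatment is a separate matter. This pair: a change of 0.1 kcal/mol in the difference, within the 0.9 kcal/mol that covers eight pairs in ten; in electronic energy as in free energy, the lower reaction energy belongs to the cyanomethyl member.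

How often such an estimate holds was counted on some computed cases of the class; for further cases it may hold less often.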